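On seeing the structures, the forecaster pictured the ethyl carbon sliding from nitrogen to oxygen inside a small ring. Let me show you what it was looking at. The reactant is `C[O:4][C:3](N)(C(N)N)[NH:9][CH2:8]C`, and the products are `C[O:4][CH2:8]C` and `[H]/[N:9]=[C:3](\N)C(N)N`. Read the labels with me. C3 carries the methoxy oxygen O4 and the nitrogen N9, and N9 carries the ethyl carbon C8. In the step, C8-O4 forms, N9-C8 breaks and C3-O4 breaks. The reacting atoms O4, C3, N9 and C8 form a ring of four atoms at the transition state.

What did the forecaster make of that? The forecaster reasoned that moving a saturated carbon between two heteroatoms in so small a ring would be costly. It reasoned that the angle of attack on the migrating carbon could not come close to a straight line. The forecaster thought that some of the cost would be paid back, since the lone pair on N9 should turn readily into a double bond to C3 as the oxygen leaves. It expected the neighbouring amino groups to stabilise the carbon that is left, and it expected charge separation to stay small. On the geometry, the forecaster pictured the ethyl carbon roughly midway between nitrogen and oxygen, with both partial bonds expected to be stretched alike. It guessed the new bond to oxygen would be slightly the longer one, since it judged oxygen to be the poorer nucleophile. With bond making and bond breaking thought to be in balance, the forecaster expected a central transition state.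

Now to the optimised saddle point, starting with the geometry. Where does the migrating carbon sit? On the oxygen side you find C8-O4 measuring 2.17 Å at the transition state, and the forecast of 2.05 Å for C8-O4 came out 0.12 Å too short, which counts as a hit. On the nitrogen side the structure has N9-C8 measuring 2.15 Å. The forecast of 2.00 Å for N9-C8 came out 0.15 Å too short, which counts as a hit. The third bond of the ring appears as C3-O4 measuring 2.36 Å, against C3-O4 measuring 1.45 Å at the reactant end of the path.

How far has each bond come? A word on definitions: charges are IAO charges and bond orders are Wiberg bond orders in the IAO basis, at B3LYP-D3(BJ)/def2-SVP. In the calculation, C3-O4 stands at 89% of its change in bond order at the transition state, while N9-C8 stands at 61% of its change in bond order. For the new bond, C8-O4 stands at 39% of its change in bond order. Across the set, on average the three forming and breaking bonds stand at 63% of their change in bond order. As to the place of the saddle point on the path, the blind forecast that the transition state would be central does not hold: this is a late transition state.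

How high is the climb? Here is the convention: unless something else is named, an energy here is an electronic energy at M06-2X/def2-TZVP on geometries from B3LYP-D3(BJ)/def2-SVP in the gas phase, and a barrier is counted from the minimum at the reactant end of the path. The geometry level itself yields a barrier of 76.5 kcal/mol in electronic energy above the minimum at the reactant end of the path at B3LYP-D3(BJ)/def2-SVP in the gas phase. A second functional returns a barrier of 84.2 kcal/mol in electronic energy above the minimum at the reactant end of the path at ωB97M-V/def2-TZVP//B3LYP-D3(BJ)/def2-SVP in the gas phase. The reference value is a barrier of 88.1 kcal/mol in electronic energy above the minimum at the reactant end of the path at M06-2X/def2-TZVP//B3LYP-D3(BJ)/def2-SVP in the gas phase. The blind forecast of 45.0 kcal/mol for the barrier in electronic energy above the minimum at the reactant end of the path at M06-2X/def2-TZVP//B3LYP-D3(BJ)/def2-SVP in the gas phase came out 43.1 kcal/mol too low.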